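`C[C:3]#[N+:9][O-:4].CO/[CH:2]=[CH:1]/C=O`

Notes to self on the nitrile oxide addition. Bonds to make: C3-C2 forms and O4-C1 forms. No bond of the drawn structures breaks outright. The rest is bookkeeping inside the two partners: C3-N9 drops to a double bond, and C2-C1 drops to a single bond.

The partners are `C[C:3]#[N+:9][O-:4]` and `CO/[CH:2]=[CH:1]/C=O`. In the nitrile oxide, C3 carries a methyl group and is triply bonded to N9, which holds the formal positive charge; O4 sits on N9 with the formal negative charge. In the alkene, C2 carries the methoxy group and C1 carries the aldehyde group. The product is `CO[C@H:2]1[C:3](C)=[N:9][O:4][C@@H:1]1C=O`, a five-membered ring running C2, C3, N9, O4, C1. So the methoxy-bearing carbon ends up next to the methyl-bearing carbon, and the ring oxygen ends up on the carbon with the aldehyde group. At the transition state the reacting atoms form a ring of five atoms, and the aldehyde carbonyl group is s-cis to the reacting C2-C1 double bond.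

Questions I want answered while walking the path. Do the two new bonds change together, or one after the other? Where in the bond-changing stretch does the transition state sit? How high is the barrier? Is there a stop anywhere between the two ends?

Conventions, so I do not mix things up when I reread this: by bond order is meant the Wiberg bond order in the IAO basis. On energies, what follows is electronic energy at B3LYP-D3(BJ)/def2-SVP in the gas phase wherever nothing else is named, with each barrier counted from the complex of the two partners.

Start on the reactant side of the top and look at the two gaps between the partners, the carbon-carbon one and the oxygen-carbon one. 24% into the stretch of the path in which the bonds change, the electronic energy at B3LYP-D3(BJ)/def2-SVP in the gas phase stands at 16.3 kcal/mol above the complex of the two partners; C3-C2 is 2.15 Å long (bond order 0.26), O4-C1 is 2.42 Å long (0.13).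

Next thing to locate is the top itself. In the calculation, the transition state comes at 33% of the stretch of the path in which the bonds change. On the character of that saddle point, judged by how far the bond changes have come, the transition state is early. The climb comes out as a barrier in electronic energy above the complex of the two partners at B3LYP-D3(BJ)/def2-SVP in the gas phase that comes to 17.7 kcal/mol. A single-point check on the same geometries yields a barrier in electronic energy above the complex of the two partners at ωB97M-V/def2-TZVP//B3LYP-D3(BJ)/def2-SVP in the gas phase that comes to 20.7 kcal/mol.

Now the timing question, bond by bond. For the carbon-carbon contact, C3-C2 reaches half of its change at 38% of the stretch of the path in which the bonds change. For the oxygen-carbon contact, O4-C1 reaches half of its change at 60% of that stretch. As for the sequence, along the path O4-C1 lags behind C3-C2.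

On the question of a stop along the way, the path runs in one stage.

Last, go to the product end and look at the same two contacts again, now as ring bonds, along with the energy there. 98% into the stretch of the path in which the bonds change, the electronic energy at B3LYP-D3(BJ)/def2-SVP in the gas phase stands at 15.7 kcal/mol below the complex of the two partners; C3-C2 is 1.53 Å long (bond order 0.94), O4-C1 is 1.59 Å long (0.84).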